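`CC(C)(C)C[C:4](C)=[O+:7][BH3-:6]`

The question: how high is the barrier of the step below, and how does the number vary with the kind of energy? C4 carries a methyl group and a neopentyl group and is double-bonded to O7, which bears a formal positive charge. O7 is bound to B6, a boron with a formal negative charge that carries H6 and two further hydrogens. The step as drawn is `CC(C)(C)C[C:4](C)=[O+:7][BH3-:6]>>CC(C)(C)C[C@H:4](C)[O:7][BH2:6]`. As drawn, from left to right, this step is a hydride shift from boron to carbon in the Lewis adduct of a borane and a carbonyl compound. H6-C4 forms and B6-H6 breaks, while C4-O7 drops to a single bond. The product carries no formal charge on O7 or B6.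

The forecaster reasoned that the link between B6 and O7 would keep H6 close to C4. The forecaster thought that the tert-butyl end of the neopentyl group would add only slightly to the barrier. The forecaster judged that the methyl and neopentyl groups would donate electron density to C4 and raise the barrier somewhat. The forecaster expected the charges on O7 and B6 to vanish as the product formed, and it reasoned that this discharge would make the step exothermic. It also reasoned that a strong carbon-hydrogen bond and a strong boron-oxygen bond would repay the bonds lost.

Barriers are counted from the reactant at its lowest located minimum; unless something else is named they are given in electronic energy, in the gas phase, at ωB97M-V/def2-TZVP//B3LYP-D3(BJ)/def2-SVP. The saddle point of the step presents a 15.3 kcal/mol barrier in electronic energy above the reactant at its lowest located minimum at ωB97M-V/def2-TZVP//B3LYP-D3(BJ)/def2-SVP in the gas phase. The blind forecast of 12.0 kcal/mol for the barrier in electronic energy above the reactant at its lowest located minimum at ωB97M-V/def2-TZVP//B3LYP-D3(BJ)/def2-SVP in the gas phase lies 3.3 kcal/mol under the calculated value.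

Zero-point energy is the first correction, and the saddle point then stands at a 14.3 kcal/mol barrier in electronic energy with zero-point energy above the reactant at its lowest located minimum at ωB97M-V/def2-TZVP//B3LYP-D3(BJ)/def2-SVP in the gas phase. Enthalpy comes next, with a 14.1 kcal/mol barrier in enthalpy above the reactant at its lowest located minimum at ωB97M-V/def2-TZVP//B3LYP-D3(BJ)/def2-SVP in the gas phase. Going from electronic energy to enthalpy at B3LYP-D3(BJ)/def2-SVP in the gas phase lowers the barrier, counted from the reactant at its lowest located minimum, by 1.2 kcal/mol. Free energy is the next kind, with a 14.4 kcal/mol barrier in free energy (harmonic, 1 atm) above the reactant at its lowest located minimum at ωB97M-V/def2-TZVP//B3LYP-D3(BJ)/def2-SVP in the gas phase. Going from electronic energy to free energy (harmonic, 1 atm) at B3LYP-D3(BJ)/def2-SVP in the gas phase moves the barrier, counted from the reactant at its lowest located minimum, by 0.9 kcal/mol, which counts as about the same. With the low modes treated after Grimme, the calculation has a 14.4 kcal/mol barrier in free energy (low modes after Grimme, 1 atm) above the reactant at its lowest located minimum at ωB97M-V/def2-TZVP//B3LYP-D3(BJ)/def2-SVP in the gas phase.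

For a dissolved species, the standard state is the fixed reference concentration to which its free energy is referred. Referred to that standard state, the harmonic treatment comes to a 14.4 kcal/mol barrier in free energy (harmonic, 1 M) above the reactant at its lowest located minimum at ωB97M-V/def2-TZVP//B3LYP-D3(BJ)/def2-SVP in the gas phase. The Grimme treatment comes to a 14.4 kcal/mol barrier in free energy (low modes after Grimme, 1 M) above the reactant at its lowest located minimum at ωB97M-V/def2-TZVP//B3LYP-D3(BJ)/def2-SVP in the gas phase.

The last question is where the step leads. The step has a reaction energy in electronic energy between the minima at the two ends of the path at ωB97M-V/def2-TZVP//B3LYP-D3(BJ)/def2-SVP in the gas phase that comes to -28.2 kcal/mol. It also has a reaction energy in electronic energy between the minima at the two ends of the path at B3LYP-D3(BJ)/def2-SVP in the gas phase that comes to -28.1 kcal/mol. The two sides show a reaction energy in electronic energy between the separate, relaxed molecules of the two sides at ωB97M-V/def2-TZVP//B3LYP-D3(BJ)/def2-SVP in the gas phase that comes to -30.9 kcal/mol. The blind forecast of -32.0 kcal/mol for the reaction energy in electronic energy between the separate, relaxed molecules of the two sides at ωB97M-V/def2-TZVP//B3LYP-D3(BJ)/def2-SVP in the gas phase lies 1.1 kcal/mol under the calculated value and counts as a hit.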